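Question: for the step `O=[C:6]=[C:7](C1CCCC1)/[CH:8]=[CH:3]\[CH:2]=[CH2:9]>>O=[C:6]1[CH2:9][CH:2]=[CH:3][CH:8]=[C:7]1C1CCCC1`, which bonds change, and how high is the barrier of that step?

The reactant is a ketene. C6 carries the oxygen atom through a double bond and is joined through another double bond to C7. C7 bears the cyclopentyl group and also the unsaturated chain, which starts at C8 and runs on through C3 and C2 to C9. That chain holds two double bonds, C8-C3 and C2-C9, with the single bond C3-C2 standing between them. C9 is a methylene end with two hydrogens, and C8, C3 and C2 each bear one hydrogen. The double bond C8-C3 is drawn cis, with C7 and C2 on the same side of it.

Read along the backbone, the atoms C6, C7, C8, C3, C2 and C9 make an open chain of six carbons with three double bonds in it, and C6 and C9 are its two ends. Joining these ends closes a ring. The product `O=[C:6]1[CH2:9][CH:2]=[CH:3][CH:8]=[C:7]1C1CCCC1` has this ring with six members, a ketone at C6 and the methylene at C9.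

The new bond is C6-C9, and no bond breaks. C6-C7, C8-C3 and C2-C9 each drop to a single bond. C7-C8 and C3-C2 each rise to a double bond. Three double bonds of the chain thus become two double bonds and one new single bond. C6 keeps its oxygen, now as a ring carbonyl group; C7 keeps the cyclopentyl group, which stays outside the ring; every hydrogen stays on its carbon. How high is the saddle point between the open chain and the ring?

No structure was relaxed in a solvent: each number there rests on single points at the gas-phase geometries and is set against the gas phase; energies are electronic, at B3LYP-D3(BJ)/def2-SVP, the barrier counted from the minimum at the reactant end of the path; 0.5 kcal/mol or less counts as about the same. For this ring closure the calculation finds a barrier of 6.6 kcal/mol in the gas phase. The conductor-like model lowers the barrier by 0.3 kcal/mol in acetonitrile and lowers it by 0.2 kcal/mol in toluene: both count as about the same as in the gas phase. SMD lowers the barrier by 0.5 kcal/mol in acetonitrile and lowers it by 0.4 kcal/mol in toluene: both count as about the same as in the gas phase. The conductor-like model and SMD lie within 0.5 kcal/mol of each other in the barrier, for each solvent. The charges are IAO charges. The labelled atoms are the chain carbons C6, C7, C8, C3, C2 and C9: C6-C9 forms, C7-C8 and C3-C2 rise to double bonds, and C6-C7, C8-C3 and C2-C9 drop to single bonds. Signs aside, the labelled atoms bear about as much charge at the transition state as at the reactant end of the path. Take 100 steps computed alike whose labelled atoms bear about as much charge, signs aside, at the transition state: acetonitrile in the conductor-like model lowers the barrier in 48 of them, leaves it about the same in 35 and raises it in 17; this step is among the 35 with about the same barrier; in SMD acetonitrile leaves this step's barrier about the same.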